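The forecaster thought the carbonyl in `C/[CH:7]=[CH:2]\[CH:6]=[CH2:3].Fc1cc(F)cc([CH:1]=[O:5])c1>>C[C@@H:7]1[CH:2]=[CH:6][CH2:3][O:5][C@@H:1]1c1cc(F)cc(F)c1` would be a weak and polarized partner. As drawn, from left to right, this step is a hetero-Diels-Alder reaction of a diene with a heterodienophile. Partner A is `[CH2:3]=[CH:6]/[CH:2]=[CH:7]\C`, which bears C2, C3, C6 and C7, and partner B is `[O:5]=[CH:1]c1cc(F)cc(F)c1`, which bears C1 and O5.

Reading the drawing is the easy part. C7 carries the methyl group, and C1 carries the aryl ring with its two fluorine atoms. C7-C1 forms and C3-O5 forms, so a six-membered ring closes through O5. C2-C6 rises to a double bond, while C7-C2, C6-C3 and C1-O5 each drop to a single bond.

Now the reasoning from the structures alone, kept apart from anything computed. The forecaster reasoned that C1 would be the electrophilic end of the carbonyl. It reasoned that C7 would be the more nucleophilic end of the diene, which is probably a mistake, since the methyl group on C7 should make the far end, C3, the more nucleophilic one. The forecaster expected C7-C1 to be short at the transition state and C3-O5 to stay long. It reasoned that the two fluorine atoms would pull electron density from the carbonyl and make that difference more pronounced. The same pull should lower the barrier somewhat. The methyl group was thought to get in the way in the reactive shape of the diene, and that should raise the barrier. The forecaster expected the missing acid activation to keep the barrier up as well. The overall position was expected to be central, since one bond should be well developed while the other should have barely begun.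

On to the calculation, energies to begin with. One convention for everything below: unless the sentence names something else, read every energy as electronic energy at ωB97X-D/def2-TZVP on geometries from B3LYP-D3(BJ)/def2-SVP in the gas phase and every barrier as measured from the separated molecules.

How much does each partner pay to reach the saddle point, and how much comes back between them? Split into its parts, the 33.7 kcal/mol of electronic energy to distort partner A, the 12.5 kcal/mol of electronic energy to distort partner B and the electronic interaction energy of -20.9 kcal/mol between them add up to the barrier of 25.3 kcal/mol in electronic energy above the separated molecules at B3LYP-D3(BJ)/def2-SVP in the gas phase. Under the convention stated above, the climb comes out as a 32.3 kcal/mol barrier at ωB97X-D/def2-TZVP//B3LYP-D3(BJ)/def2-SVP in the gas phase, in electronic energy, above the separated molecules. The blind forecast of 31.0 kcal/mol for the barrier in electronic energy above the separated molecules at ωB97X-D/def2-TZVP//B3LYP-D3(BJ)/def2-SVP in the gas phase turned out 1.3 kcal/mol too low, which counts as a hit. For the step as a whole, the calculation gives a reaction energy of -23.6 kcal/mol at ωB97X-D/def2-TZVP//B3LYP-D3(BJ)/def2-SVP in the gas phase, in electronic energy, between the separate, relaxed molecules of the two sides.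

Next, the geometry of the saddle point. This transition state is exo, and its reacting atoms form a ring of six. The optimised structure has a single imaginary frequency of 520i cm-1. What about the carbon-carbon contact? The structure has C7-C1 at 2.14 Å at the transition state. The forecast of 2.05 Å for C7-C1 turned out 0.09 Å too short, which counts as a hit. And the carbon-oxygen contact on the other side of the ring? Here the structure has C3-O5 at 1.95 Å. The forecast of 2.35 Å for C3-O5 turned out 0.40 Å too long. For the motion across the saddle point, C7-C1 makes up 54% of the stretching of the two forming bonds in the imaginary mode, and C3-O5 makes up 46% of the stretching of the two forming bonds in the imaginary mode.

Now the electronic side, with one more convention to note: bond orders are Wiberg bond orders in the IAO basis and charges are IAO charges, at B3LYP-D3(BJ)/def2-SVP. Between the two molecules, partner A has given up 0.22 e of charge at the transition state, and partner B has taken up 0.22 e of charge at the transition state. On the carbonyl carbon, the computed path has C1 with a charge of 0.26 e at the reactant end of the path and C1 with a charge of 0.15 e at the transition state. On its oxygen, the path has O5 with a charge of -0.39 e at the reactant end of the path and O5 with a charge of -0.43 e at the transition state.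

Last question for these notes: how far have the bonds come at the saddle point? The two forming bonds show a bond order of 0.42 for C7-C1 and a bond order of 0.42 for C3-O5. The guess that one bond would be well developed and the other barely begun does not hold. Within the diene, the computed values are a bond order of 1.47 for C2-C6, a bond order of 1.35 for C7-C2 and a bond order of 1.40 for C6-C3. The carbonyl unit shows a bond order of 1.40 for C1-O5. Counting both forming bonds, on average the two forming bonds stand at 43% of their change in bond order. As to the overall look of the saddle point, the blind forecast that the transition state would be central holds: the transition state is central.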